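`CC[C:9]#[N+:6][N-:8]C.FC[C:2]#[CH:4]`

Let me start with what stays the same. Both reactions use the alkyne `C#CCF`. Both use a three-atom chain of C9, N6 and N8, with a methyl group on N8. The ethyl reaction is drawn as `CC[C:9]#[N+:6][N-:8]C.FC[C:2]#[CH:4]>>CC[c:9]1[n:6][n:8](C)[c:2](CF)[cH:4]1`. I read the map off that drawing. C9-C4 forms and N8-C2 forms. N6 sits between C9 and N8 and takes on no new partner. C4 carries its hydrogen, and C2 carries the fluoromethyl group. A ring of five atoms closes.

Now the one change. The group on C9 is ethyl in one member and trifluoromethyl in the other, and the second partner is `C[N-:8][N+:6]#[C:9]C(F)(F)F`. C9 is an atom that gains a bond. The varied group sits directly on it. N8 lies two bonds away from C9.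

I have three open questions. What does the swap do to the barrier? What happens at C9-C4, the bond on the changed atom? What happens at N8-C2, at the opposite end of the chain?

I take the barrier now, and I need an energy convention for it. The setting, unless another is named: electronic energy, ωB97M-V/def2-TZVP//B3LYP-D3(BJ)/def2-SVP, the gas phase, with a barrier measured from the separated molecules. In the calculation, from the trifluoromethyl member to the ethyl member the barrier in electronic energy above the separated molecules at ωB97M-V/def2-TZVP//B3LYP-D3(BJ)/def2-SVP in the gas phase goes down by 2.0 kcal/mol, from 6.0 kcal/mol to 4.0 kcal/mol.

Next I go to the two transition states. The bond orders are of Wiberg's kind, in the IAO basis, at B3LYP-D3(BJ)/def2-SVP. The transition state is early in both members.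

I start with C9-C4, the bond on the changed atom. The two members are about the same in the C9-C4 distance, the share of its change in bond order that C9-C4 has made and the share of its change in bond order that N8-C2 has made, all at the transition state. I write down both pairs of distances. The optimised structures have C9-C4 at 2.30 Å and N8-C2 at 2.53 Å at the transition state of the ethyl member, and C9-C4 at 2.28 Å and N8-C2 at 2.58 Å at the transition state of the trifluoromethyl member.

Now I turn to N8-C2, the bond two atoms along from the varied group. N8-C2 at the transition state of the ethyl member, 2.53 Å, is shorter than that bond at the transition state of the trifluoromethyl member, 2.58 Å.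

Where does each step end? The products are `CC[c:9]1[cH:4][c:2](CF)[n:8](C)[n:6]1` and `C[n:8]1[n:6][c:9](C(F)(F)F)[cH:4][c:2]1CF`, each a five-membered ring with the fluoromethyl group on C2 and the varied group on C9. The reaction energy in electronic energy between the separate, relaxed molecules of the two sides at ωB97M-V/def2-TZVP//B3LYP-D3(BJ)/def2-SVP in the gas phase for the ethyl member, -115.6 kcal/mol, is higher than that for the trifluoromethyl member, -120.3 kcal/mol.

One question remains, and I will settle it plainly. What do the two barriers look like with the method that gave the geometries? The barrier in electronic energy above the separated molecules at B3LYP-D3(BJ)/def2-SVP in the gas phase for the trifluoromethyl member, 1.2 kcal/mol, and that for the ethyl member, 0.6 kcal/mol, are about the same.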